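`FC(F)(F)[C:9]#[N+:1][S-:8].CC[C:6]#[C:7]C(=O)OC`

Two bonds have to be made in this reaction, C9-C6 and S8-C7, and none has to be broken; C9-N1 and C6-C7 stay in place, each drawn as a triple bond in its reactant and as a ring bond in the product. The whole change, with labels on the reacting atoms, is `FC(F)(F)[C:9]#[N+:1][S-:8].CC[C:6]#[C:7]C(=O)OC>>CC[c:6]1[c:9](C(F)(F)F)[n:1][s:8][c:7]1C(=O)OC`.

One reactant is `FC(F)(F)[C:9]#[N+:1][S-:8]`. It is an open chain of three reacting atoms: C9 is triply bonded to N1, and N1 is singly bonded to the terminal sulfur S8. As drawn, N1 carries a formal positive charge and S8 a formal negative charge. C9 bears a trifluoromethyl group, the one substituent of this molecule.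

The other reactant is `CC[C:6]#[C:7]C(=O)OC`. Its two reacting atoms are the triply bonded carbons C6 and C7, and both are substituted. C6 carries an ethyl group, attached through its methylene carbon. C7 carries a methyl ester group, attached through the carbonyl carbon. Neither of these two carbons bears a hydrogen.

The product is `CC[c:6]1[c:9](C(F)(F)F)[n:1][s:8][c:7]1C(=O)OC`. It is an isothiazole, a ring of five atoms with sulfur and nitrogen adjacent. Three of the ring atoms come from the one reactant and two from the other, and no atom is lost from either. Going round the ring from nitrogen, N1 is bonded to C9, which keeps the trifluoromethyl group. Next stands C6 with the ethyl group, then C7 with the methyl ester group, and then S8, which is bonded to N1. All three ring carbons therefore carry a substituent, and the ethyl group stands between the other two.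

39 reactions that we have computed ourselves make up a card of this reaction's class: each, as drawn, a 1,3-dipolar cycloaddition of a nitrile sulfide to an alkyne, each with a path that joins its two ends; all of them pair a nitrile sulfide with an internal alkyne, and vary in the group on the nitrile sulfide's carbon and in the group on the beta carbon of the alkynoate. At ωB97M-V/def2-TZVP//B3LYP-D3(BJ)/def2-SVP in the gas phase, all energies are electronic; a barrier counts from the separated molecules. The card's median barrier is 5.6 kcal/mol, and eight of ten of its barriers lie between 2.6 kcal/mol and 9.3 kcal/mol. With each member left out in turn, the median of the others misses its barrier by 2.5 kcal/mol on the mean and comes within two kcal/mol for 44% of them. The card's estimate for this reaction, made without it, comes to 5.5 kcal/mol. The barrier from the calculation itself is 6.8 kcal/mol. This barrier lies inside the span in which eight of ten of the card's barriers lie. At 1.3 kcal/mol too low, the estimate's miss is smaller than the card's mean error of 2.5 kcal/mol. At the saddle point, for C9-C6 eight of ten of the card's reactions have 2.30 Å to 2.51 Å, the card estimates 2.41 Å, and the calculation gives 2.49 Å; for S8-C7 eight of ten of the card's reactions have 2.61 Å to 2.88 Å, the card estimates 2.71 Å, and the calculation gives 2.71 Å. By how far its bonds have changed, this is an early transition state.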